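The ethoxy member: `[CH2:5]=[N+:6]=[N-:1].CCO[C:3]#[CH:9]>>CCO[C:3]1=[CH:9][CH2:5][N:6]=[N:1]1`. The 4-nitrophenyl member: `[CH2:5]=[N+:6]=[N-:1].O=[N+]([O-])c1ccc([C:3]#[CH:9])cc1>>O=[N+]([O-])c1ccc([C:3]2=[CH:9][CH2:5][N:6]=[N:1]2)cc1`. As drawn, from left to right, either reaction is a 1,3-dipolar cycloaddition of a diazo compound to an alkyne.

The single change between the two structures is the group on C3: the ethoxy member has an ethoxy group there, joined through its oxygen, and the 4-nitrophenyl member has a benzene ring, joined through a ring carbon and bearing a nitro group at the ring position opposite that link. Both reactions share diazomethane, `[CH2:5]=[N+:6]=[N-:1]`, a chain of C5, N6 and N1 with a formal positive charge on N6 and a formal negative charge on N1. The other molecule is in each case a terminal alkyne, `CCO[C:3]#[CH:9]` or `O=[N+]([O-])c1ccc([C:3]#[CH:9])cc1`, in which C3 is triple-bonded to C9 and C9 carries one hydrogen. In both reactions two bonds form, C5-C9 and N1-C3, and no bond breaks entirely. C5-N6 drops to a single bond, and C9-C3 is triple in the alkyne and double in the product. The varied group therefore stands directly on a reacting atom, C3, which gains the new bond to N1. The nitro group of the 4-nitrophenyl member lies further off, across the ring. The products, `CCO[C:3]1=[CH:9][CH2:5][N:6]=[N:1]1` and `O=[N+]([O-])c1ccc([C:3]2=[CH:9][CH2:5][N:6]=[N:1]2)cc1`, each contain a five-membered ring of C3, C9, C5, N6 and N1, with the varied group still on C3.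

Either member's barrier starts from the separated molecules; the numbers compared are electronic energies at B3LYP-D3(BJ)/def2-SVP; two barriers that lie 1.0 kcal/mol or less apart count as too close to call; no structure is optimised anew in the solvent model: the geometries are the gas-phase ones. The ethoxy member comes to a barrier of 14.0 kcal/mol in the gas phase, the 4-nitrophenyl member to one of 10.3 kcal/mol; the 4-nitrophenyl member's is the lower by 3.7 kcal/mol. The barriers in a conductor-like polarizable continuum model of toluene are 14.8 kcal/mol for the ethoxy member and 9.9 kcal/mol for the 4-nitrophenyl member, a gap of 4.9 kcal/mol with the 4-nitrophenyl member as the lower. Set against the gas phase, the conductor-like model of toluene moves the ethoxy member's barrier by +0.8 kcal/mol and the 4-nitrophenyl member's by -0.4 kcal/mol; with its sign, as the 4-nitrophenyl member's barrier less the ethoxy member's, the gap reads -3.7 kcal/mol and then -4.9 kcal/mol: a move of 1.2 kcal/mol. Across 326 counted pairs of 312 reactions in this class, a barrier's move has a median size of 0.9 kcal/mol, a gap's move one of 0.3 kcal/mol, and eight of ten gaps move by no more than 0.7 kcal/mol; 225 of the pairs have a gap that is called in the gas phase: in the conductor-like model of toluene the order is kept in 211 of these, turned round in none and too close to call in 14; this pair is among those counted. Turning to a further pair of the class, the gap in the conductor-like model of toluene is usually found within 0.7 kcal/mol of the gap in the gas phase; the barriers themselves move at least twice as far: 0.9 kcal/mol in the median against 0.3 kcal/mol; how true the continuum model is lies outside these numbers. This pair's gap moves by 1.2 kcal/mol, beyond the 0.7 kcal/mol that eight of ten keep; and the order stands: the lower barrier is the 4-nitrophenyl member's in the gas phase and in the conductor-like model of toluene.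

How often such an estimate holds was counted on some computed cases of the class; for further cases it may hold less often.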